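How high is the barrier to turning the amide in this molecule? We put the drawing on the board: `c1(c(c(ccc1)Cl)-c1noc(C(C)C)c1COc1c[cH:3][c:5]([NH:6][C:4](=[O:7])[c:2]2ccc(C(O)=O)c[cH:1]2)c(C(F)(F)F)n1)Cl`. The moving part is C4-N6, which joins the carbonyl carbon C4, bearing O7 and the benzoic acid ring through C2, to N6, which bears H6 and a pyridine ring through C5. A trifluoromethyl group sits on the pyridine ring next to C5, and an ether arm across that ring from C5 runs to an isoxazole carrying a dichlorophenyl ring. No bond forms or breaks: this is a turn about the bond from carbon to nitrogen in an N-aryl amide. We come to the board with that drawing and a calculation in hand. The source of the energies and structures is a neural network potential, OrbMol v2.

The forecaster had the structures, the kind of step and a remark on the starting form, and no number. It read C4-N6 as a secondary amide bond with partial double-bond character, the lone pair on N6 feeding the carbonyl. It took the start for the less favoured cis-type amide, with the pyridine ring opposite O7 and near the benzoic acid ring, and placed it above the end, which left a smaller barrier from that side than from the stable form. It judged that the electron-poor pyridine ring, with its trifluoromethyl group and ring nitrogen, could take up the lone pair on N6 once amide resonance was lost, and that this stabilised the saddle. It added that the ortho trifluoromethyl group strained the start by turning the ring out of the amide plane, and that this strain could relax near the saddle. From these reasons it committed to a figure for the barrier from the start. At the saddle it saw the nitrogen pyramidalise and amide resonance vanish, with C4-N6 stretching almost to a single bond, and as partial donation to the ring touched nitrogen and not this bond, it committed to a length for the axis as well.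

Now the calculation, and the energies first. Energies are gas-phase electronic energy, measured from the first minimum, unless said otherwise. The path climbs over a 13.2 kcal/mol barrier in electronic energy. The path was traced from a single starting conformer. On the barrier in electronic energy the forecaster named 13.0 kcal/mol, which is 0.2 kcal/mol too low. The board then carries 11.8 kcal/mol as the free energy of activation at 298 K and one atmosphere (low modes treated after Grimme). OrbMol v2 mimics ωB97M-V in def2-TZVPD. End minus start comes to -0.7 kcal/mol in electronic energy, and the two count as level. In free energy at 298 K the end lies at -1.3 kcal/mol against the start.

We turn to the motion itself. At the outset H6 stands on the side of O7, and at the finish C5 does. At the outset the torsion O7-C4-N6-H6 is about 5°, at the top 77°, at the finish about 170°; at the top the torsion O7-C4-N6-C5 comes to -64°; it is about -160° at the outset and about 0° at the finish. At the top H6 and C5 straddle the carbonyl plane and lean toward O7. C4-N6 moves from 1.38 Å at the outset to 1.44 Å at the top and to 1.37 Å at the finish. For the axis at the transition state the guess, 1.44 Å, equals what was computed. C4-O7 moves from 1.21 Å through 1.20 Å at the top to 1.21 Å. The sum of the three bond angles at N6 goes from 359° at the outset to about 350° at the top and to 359° at the finish. C5-N6 turns as well on the way: the tilt about C5-N6, counted from flat, reads about 15° at the top, against about 40° at the outset and about 35° at the finish. A turn about C4-C2 comes with the motion: at the top the departure from flat about C4-C2 comes to about 10°; it is about 45° at the outset and about 25° at the finish. Just one of the two ways over the top was computed.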